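The forecaster thought at once of a cycloaddition in which both new bonds would form across a single transition state. It reasoned that the cost would come from bending two flat partners toward a ring.

What do the structures themselves say? In the reaction `C=CC[N+:3](=[CH2:5])[O-:7].CO/[CH:2]=[CH:8]/C>>C=CC[N:3]1[CH2:5][C@@H:2](OC)[C@H:8](C)[O:7]1`, partner A is `C=CC[N+:3](=[CH2:5])[O-:7]`, which bears N3, C5 and O7, and partner B is `C/[CH:8]=[CH:2]/OC`, which bears C2 and C8. C5-C2 forms and O7-C8 forms, and a five-membered ring holding nitrogen and oxygen results. The methoxy group stands on C2 and the methyl group on C8.

How high should the climb be? The forecaster reasoned that C5 would be the electrophilic end of partner A and O7 its nucleophilic end. It thought that the methoxy group would push electron density onto C8 and that C2 would be the more positive carbon. To the forecaster the pairing given would set like against like, so that the usual polar help for the barrier should be largely absent. It expected a barrier above that of a well-matched pairing.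

How long should the two forming bonds be at the saddle point? The forecaster argued that neither bond would be strongly preferred electronically, so the two lengths should lie close to each other. It expected C5-C2 to be somewhat the shorter of the two. The forecaster judged that with such lengths the transition state would be central.

Now the geometry. The reacting atoms form a ring of five atoms at the endo saddle point, which carries a single imaginary frequency of 483i cm-1. Endo and exo go by the alkene's methyl group here, and not by its ether group. The optimised structure has C5-C2 at 2.12 Å at the transition state, against C5-C2 at 1.54 Å at the product end of the path. The blind forecast of 2.20 Å for C5-C2 at the transition state was 0.08 Å too long, which counts as a hit.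

The other contact comes next. In the same structure stands O7-C8 at 2.08 Å, and the ring ends with O7-C8 at 1.44 Å at the product end of the path. On this carbon-oxygen distance, the blind forecast of 2.30 Å for O7-C8 at the transition state was 0.22 Å too long.

What does the approach cost? A word on conventions: barriers are counted from the separated molecules; unless something else is named they are given in enthalpy, in the gas phase, at ωB97M-V/def2-TZVP//B3LYP-D3(BJ)/def2-SVP. Split into its parts, the 18.8 kcal/mol of electronic energy to distort partner A, the 12.5 kcal/mol of electronic energy to distort partner B and the electronic interaction energy of -17.4 kcal/mol between them add up to the barrier of 13.9 kcal/mol in electronic energy above the separated molecules at B3LYP-D3(BJ)/def2-SVP in the gas phase. The calculation gives a reaction energy of -32.0 kcal/mol in enthalpy between the separate, relaxed molecules of the two sides at ωB97M-V/def2-TZVP//B3LYP-D3(BJ)/def2-SVP in the gas phase. The climb itself comes out as a 19.8 kcal/mol barrier in enthalpy above the separated molecules at ωB97M-V/def2-TZVP//B3LYP-D3(BJ)/def2-SVP in the gas phase. As to that height, the blind forecast of 20.0 kcal/mol for the barrier in enthalpy above the separated molecules at ωB97M-V/def2-TZVP//B3LYP-D3(BJ)/def2-SVP in the gas phase was 0.2 kcal/mol too high, which counts as a hit.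

How far have the bonds come at the top? Here by bond order is meant the Wiberg bond order in the IAO basis, by charge the IAO charge, at B3LYP-D3(BJ)/def2-SVP. By that measure C5-C2 has made 45% of its change in bond order at the transition state, and O7-C8 has made 39% of its change in bond order. On average the two forming bonds stand at 42% of their change in bond order. Along the path the bonds change in one stage. Concerning the place of the saddle point on the path, the blind forecast that the transition state would be central holds: the saddle point is central.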